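The isobutyl member starts from `CC[C:6](=O)[N:4](C)/[CH:7]=[N:5]/CC(C)C`, and the tert-butyl member starts from `CC[C:6](=O)[N:4](C)/[CH:7]=[N:5]/C(C)(C)C`. In both, N4 carries a methyl group and the propanoyl group, whose carbonyl carbon is C6. C7, a carbon with one hydrogen, links N4 to N5. The two molecules differ only in the alkyl group on N5.

What must happen to these atoms? The reaction as drawn is `CC[C:6](=O)[N:4](C)/[CH:7]=[N:5]/CC(C)C>>CC[C:6](=O)[N:5](CC(C)C)/[CH:7]=[N:4]/C`, and the tert-butyl member undergoes the same change with its own group on N5. The acyl carbon C6 moves from one nitrogen to the other: C6-N5 forms and C6-N4 breaks. N4-C7 rises to a double bond, and C7-N5 drops to a single bond.

Where does the change sit? The varied group stands on N5, an atom that gains a bond. In the isobutyl member the carbon on N5 is a methylene carbon, and the branch point is the next carbon out. In the tert-butyl member the carbon on N5 is quaternary and bears three methyl groups.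

What should that do to the barrier? One would expect the isobutyl member to have the lower barrier. The forecaster pictured the methylene carbon on N5 as leaving the approach of C6 open. It reasoned that the three methyl groups would stand in the way of the carbonyl oxygen and the ethyl chain during that approach. It judged that any extra donation from the tert-butyl group would count for little against this penalty. The forecaster also expected a clear margin between the two barriers.

Unless something else is named, barriers are counted from the reactant at its lowest located minimum and given in electronic energy, in the gas phase, at ωB97M-V/def2-TZVP//B3LYP-D3(BJ)/def2-SVP. The blind forecast that the isobutyl member would have the lower barrier does not hold: the barrier in electronic energy above the reactant at its lowest located minimum at ωB97M-V/def2-TZVP//B3LYP-D3(BJ)/def2-SVP in the gas phase for the tert-butyl member, 39.5 kcal/mol, is lower than that for the isobutyl member, 40.9 kcal/mol. As to the margin, the blind forecast of 2.5 kcal/mol for the gap by which the isobutyl member would lie below the other, both barriers taken in electronic energy above the reactant at its lowest located minimum at ωB97M-V/def2-TZVP//B3LYP-D3(BJ)/def2-SVP in the gas phase, came out 3.9 kcal/mol too large. In the calculation, the barrier in electronic energy above the reactant at its lowest located minimum at ωB97M-V/def2-TZVP//B3LYP-D3(BJ)/def2-SVP in the gas phase of the isobutyl member lies 1.4 kcal/mol above that of the tert-butyl member.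

What do the two transition states look like? By bond order is meant the Wiberg bond order in the IAO basis, by charge the IAO charge, at B3LYP-D3(BJ)/def2-SVP. How far has C6-N5, the bond that ends on N5, come in each member? The two members are about the same in the share of its change in bond order that C6-N5 has made, the charge on C6, the charge on N4 and the charge on N5, all at the transition state.

And C6-N4, the bond that leaves N4? The share of its change in bond order that C6-N4 has made at the transition state of the tert-butyl member, 43%, is smaller than that at the transition state of the isobutyl member, 49%.

How do the two bonds stand to each other within one member? For the first of the pair, C6-N5 and C6-N4 are about equally far along at the transition state of the tert-butyl member, and for the second, C6-N5 and C6-N4 are about equally far along at the transition state of the isobutyl member. The transition state is central in both members.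

Where does the step end? In each product N5 bears the acyl group and the alkyl group, and N4 bears the methyl group and a double bond to C7. The reaction energy in electronic energy between the reactant and the product, each at its lowest located minimum at ωB97M-V/def2-TZVP//B3LYP-D3(BJ)/def2-SVP in the gas phase for the isobutyl member, -0.1 kcal/mol, is lower than that for the tert-butyl member, 9.3 kcal/mol.

What do the barriers look like at the level used for the geometries? The barrier in electronic energy above the reactant at its lowest located minimum at B3LYP-D3(BJ)/def2-SVP in the gas phase for the tert-butyl member, 38.6 kcal/mol, is lower than that for the isobutyl member, 39.7 kcal/mol.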